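Take the step as drawn, `CN(C)c1ccc([C:1]#[C:7][CH2:5][O:3][S:9]C)cc1>>CN(C)c1ccc([C:1]([S@:9](C)=[O:3])=[C:7]=[CH2:5])cc1`, and ask what has to be made and broken: C1-S9 forms and C5-O3 breaks. The rest of the chain has to change as well. C7-C5 rises to a double bond and O3-S9 rises to a double bond, while the triple bond C1-C7 becomes a double bond in the drawing. The methyl group stays on S9, and the ring with its dimethylamino group stays on C1.

The step drawn here, read from left to right, is a [2,3]-sigmatropic rearrangement of a propargylic sulfenate to an allenyl sulfoxide.

At the saddle point the reacting atoms form a ring of five atoms: C1, C7, C5, O3 and S9. That saddle point and the minima on both sides were optimised at B3LYP-D3(BJ)/def2-SVP, and the other levels here are single points on those structures. A barrier is always a barrier at some level, and a careful reader wants that level named. What, then, has to be known? How high is the barrier at the geometry's own level? What does each of the other levels do to that number? And on which side of zero does the reaction energy lie at each of them? One convention comes before any number: the level is B3LYP-D3(BJ)/def2-SVP in the gas phase and the energies are given in electronic energy, unless something else is named; a barrier is counted from the reactant at its lowest located minimum.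

The shifts come ahead of the barriers themselves. How large is each one? Take the level with no dispersion term in its name. Set against B3LYP-D3(BJ)/def2-SVP, B3LYP/6-31G(d)//B3LYP-D3(BJ)/def2-SVP raises the barrier, counted from the reactant at its lowest located minimum, by 2.3 kcal/mol, both in electronic energy in the gas phase. Keep that basis set and turn to the level with the dispersion term in its name. Set against B3LYP-D3(BJ)/def2-SVP, B3LYP-D3(BJ)/6-31G(d)//B3LYP-D3(BJ)/def2-SVP lowers the barrier, counted from the reactant at its lowest located minimum, by 1.4 kcal/mol, both in electronic energy in the gas phase. A different basis set comes last. Set against B3LYP-D3(BJ)/def2-SVP, B3LYP-D3(BJ)/def2-TZVP//B3LYP-D3(BJ)/def2-SVP lowers the barrier, counted from the reactant at its lowest located minimum, by 5.7 kcal/mol, both in electronic energy in the gas phase.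

Those are differences, and a sceptic still asks for the heights behind them. The reference is a 22.4 kcal/mol barrier in electronic energy above the reactant at its lowest located minimum at B3LYP-D3(BJ)/def2-SVP in the gas phase. In the same order as the shifts, the step then has a 24.7 kcal/mol barrier in electronic energy above the reactant at its lowest located minimum at B3LYP/6-31G(d)//B3LYP-D3(BJ)/def2-SVP in the gas phase. Next stands a 21.0 kcal/mol barrier in electronic energy above the reactant at its lowest located minimum at B3LYP-D3(BJ)/6-31G(d)//B3LYP-D3(BJ)/def2-SVP in the gas phase. The end of the row is a 16.7 kcal/mol barrier in electronic energy above the reactant at its lowest located minimum at B3LYP-D3(BJ)/def2-TZVP//B3LYP-D3(BJ)/def2-SVP in the gas phase.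

Now the two sides of the step, the allenyl sulfoxide set against the propargylic sulfenate. The calculation arrives at a reaction energy in electronic energy between the separate, relaxed molecules of the two sides at B3LYP-D3(BJ)/def2-SVP in the gas phase that comes to 8.2 kcal/mol. In the same order, the next entry is a reaction energy in electronic energy between the separate, relaxed molecules of the two sides at B3LYP/6-31G(d)//B3LYP-D3(BJ)/def2-SVP in the gas phase that comes to 9.1 kcal/mol. After it stands a reaction energy in electronic energy between the separate, relaxed molecules of the two sides at B3LYP-D3(BJ)/6-31G(d)//B3LYP-D3(BJ)/def2-SVP in the gas phase that comes to 5.5 kcal/mol. The row closes with a reaction energy in electronic energy between the separate, relaxed molecules of the two sides at B3LYP-D3(BJ)/def2-TZVP//B3LYP-D3(BJ)/def2-SVP in the gas phase that comes to -4.0 kcal/mol.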